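You asked: when these two molecules meet, which end of the alkyne goes to which end of the other partner, and how high is the barrier each way?

Let us start with what the drawing gives you. One molecule is `CCC/[C:5](C)=[S+:2]/[O-:7]`. Its carbon C5 carries a propyl group and a methyl group and is double-bonded to S2, and S2 carries O7. The drawing puts a formal positive charge on S2 and a formal negative charge on O7. The other molecule is `C[C:6]#[C:9]Br`, with a triple bond between C6 and C9, a methyl group on C6 and a bromine atom on C9.

The three atoms C5, S2 and O7 have two ends, C5 and O7, and the alkyne offers two carbons to receive them. That can happen in two ways. In one, C5-C6 forms and O7-C9 forms, placing the bromo-bearing carbon at oxygen: `CCC/[C:5](C)=[S+:2]/[O-:7].C[C:6]#[C:9]Br>>CCC[C@:5]1(C)[S:2][O:7][C:9](Br)=[C:6]1C`. In the other, C5-C9 forms and O7-C6 forms, placing the bromo-bearing carbon at carbon: `CCC/[C:5](C)=[S+:2]/[O-:7].C[C:6]#[C:9]Br>>CCC[C@@:5]1(C)[S:2][O:7][C:6](C)=[C:9]1Br`. Either way a five-membered ring closes, C5-S2 drops to a single bond, and the triple bond between C6 and C9 ends as a double bond in the ring.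

One would expect the groups on C5 to matter here. The forecaster reasoned that a bond from C5 to C9 would press the large bromine against the propyl and methyl groups. It reasoned that the slender O7 at C9 would keep those groups apart. The forecaster argued that bromine would withdraw electrons and make C9 the better site for attack by O7, but it probably mistook the site, since oxygen nucleophiles usually add to such a bromoalkyne at the carbon farther from bromine, here C6. The forecaster thought that the pairing of C5 with C9 would suffer on both counts. The forecaster expected that the bromo-bearing carbon at oxygen path would have the lower barrier, and it guessed a figure for the gap.

What follows is electronic energy at ωB97M-V/def2-TZVP on geometries from B3LYP-D3(BJ)/def2-SVP in the gas phase wherever nothing else is named, with each barrier counted from the separated molecules. The blind forecast that the bromo-bearing carbon at oxygen path would have the lower barrier does not hold: the barrier in electronic energy above the separated molecules at ωB97M-V/def2-TZVP//B3LYP-D3(BJ)/def2-SVP in the gas phase on the bromo-bearing carbon at oxygen path, 27.1 kcal/mol, is higher than that on the bromo-bearing carbon at carbon path, 22.5 kcal/mol. On the size of the gap, the blind forecast of 2.5 kcal/mol for the gap by which the bromo-bearing carbon at oxygen path would lie below the other, both barriers taken in electronic energy above the separated molecules at ωB97M-V/def2-TZVP//B3LYP-D3(BJ)/def2-SVP in the gas phase, came out 7.1 kcal/mol too large.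

Now look at the two saddle points, one for each pairing. Each transition state holds the reacting atoms in a ring of five atoms: C5, S2, O7, C6 and C9. The thing to read at each is the pair of distances across the two new bonds. For the pairing of C5 with C6, the calculation locates a saddle point with lengths of 2.34 Å for C5-C6 and 2.10 Å for O7-C9 at the transition state of the bromo-bearing carbon at oxygen path. The rival pairing of C5 with C9 has lengths of 2.31 Å for C5-C9 and 2.18 Å for O7-C6 at the transition state of the bromo-bearing carbon at carbon path.

Returning to the fork, the barrier in electronic energy above the separated molecules at ωB97M-V/def2-TZVP//B3LYP-D3(BJ)/def2-SVP in the gas phase of the bromo-bearing carbon at carbon path lies 4.6 kcal/mol below that of the bromo-bearing carbon at oxygen path. The bromo-bearing carbon at carbon path is favoured over the bromo-bearing carbon at oxygen path, of the paths computed.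

What, then, of the progress of the bonds at these two saddle points? A definition comes in here: by bond order is meant the Wiberg bond order in the IAO basis, at B3LYP-D3(BJ)/def2-SVP. With that measure in hand, the two paths are about the same in the mean share of their change in bond order that the two forming bonds have made and the synchronicity, all at the transition state. As for the place of the saddle point along each path, the transition state is early in both paths.

Now the two products, `CCC[C@]1(C)SOC(Br)=C1C` and `CCC[C@@]1(C)SOC(C)=C1Br`, set against the starting molecules. The reaction energy in electronic energy between the separate, relaxed molecules of the two sides at ωB97M-V/def2-TZVP//B3LYP-D3(BJ)/def2-SVP in the gas phase on the bromo-bearing carbon at carbon path, -55.4 kcal/mol, is lower than that on the bromo-bearing carbon at oxygen path, -51.1 kcal/mol. One more pair of barriers remains for you to set beside those above. The barrier in electronic energy above the separated molecules at B3LYP-D3(BJ)/def2-SVP in the gas phase on the bromo-bearing carbon at carbon path, 12.7 kcal/mol, is lower than that on the bromo-bearing carbon at oxygen path, 17.8 kcal/mol.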